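The step under discussion is drawn as `CC(C)(C)[C@@H:6]1[CH:8]=[CH:3][CH2:5][N:9]=[N:2]1>>CC(C)(C)/[CH:6]=[CH:8]/[CH:3]=[CH2:5].[N:9]#[N:2]`. What the drawing shows at the reacting atoms comes down to one group: a tert-butyl group on C6, the ring carbon that also carries one hydrogen and is drawn with a defined configuration. C6 is bonded to N2 on the one side and to C8 on the other. At the opposite side of the nitrogen pair stands C5, a methylene carbon bonded to N9 and to C3, which bears two hydrogens and no further group. C8 and C3 each carry one hydrogen, and N9 and N2 carry none. The reactant, `CC(C)(C)[C@@H:6]1[CH:8]=[CH:3][CH2:5][N:9]=[N:2]1`, is a six-membered ring of four carbons and two nitrogens, with one carbon-carbon double bond, between C8 and C3, and one nitrogen-nitrogen double bond, between N9 and N2. The products are two molecules: the open-chain diene `C=C/C=C/C(C)(C)C` and dinitrogen, `N#N`.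

The step drawn here, read from left to right, is a retro-Diels-Alder loss of dinitrogen from a 3,6-dihydropyridazine to a diene.

In the direction drawn, the ring comes apart at its two carbon-nitrogen links. C6-N2 breaks. C5-N9 breaks. These are the two bonds lost, and no bond forms between atoms that were unconnected in the reactant; the other changes are changes of order between atoms that stay joined. N9-N2 rises to a triple bond, and the two nitrogens leave as one molecule. C6-C8 rises to a double bond. C3-C5 rises to a double bond. C8-C3 drops to a single bond. The four carbons C6, C8, C3 and C5 stay connected in the same sequence and now form an open chain, with the single bond in its middle. The tert-butyl group stays on C6, which becomes one terminus of the diene, a doubly bonded carbon with one hydrogen that is a stereocentre no longer. C5 becomes the methylene end at the other terminus. The diene is drawn with the tert-butyl group and C3 trans across C6-C8. Six bonds change in all, and all six are bonds of the reactant's ring.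

Energies are electronic, at B3LYP-D3(BJ)/def2-SVP in the gas phase, counted from the minimum at the reactant end of the path; how far a bond has come means the share made of its change in Wiberg bond order between the path's two ends. This step's barrier is 9.0 kcal/mol and its reaction energy -31.5 kcal/mol. The saddle point has C6-N2 at 1.85 Å (bond order 0.57) and C5-N9 at 1.82 Å (bond order 0.60). There the two breaking bonds have come 38% of their way on the mean; in its class, 274 steps computed alike, the median is 38% and eight of ten lie between 35% and 41%: this step lies inside that span. Of these steps the half with a reaction energy of -31.5 kcal/mol or under has its saddle points at a median of 38%, the other half at 39%: within a point of each other: in this class the two halves do not part; this step is of the more downhill half. Its class beside two others computed alike, in the order of their median reaction energies; each gives that median and the median of how far the bonds have come at the saddle points: this step's class, 274 steps: -31.5 kcal/mol, 38%; a [2+2] cycloaddition of a ketene with an alkene to a cyclobutanone, 53 steps: -28.4 kcal/mol, 41%; a four-electron ring opening of a 1-azetine, 284 steps: -6.2 kcal/mol, 46%. Within 3 points of the median of this step's class: there lie eight of ten or more of its steps, and so much a next step of the class has to allow for.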